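Look at the drawing with me: `C[C:3](C)=[O+:8][O-:5].COC(=O)CCC[SH:7]>>COC(=O)CCC[S:7][C:3](C)(C)[O:8][OH:5]`. In the first molecule, C3 carries two methyl groups and a double bond to O8, and O8, with its formal plus charge, is joined to O5, with its formal minus charge. In the second molecule, S7 carries H7 and a chain of three methylene groups that ends in an ester group. As drawn, from left to right, this step is an addition of the S-H bond of a single thiol molecule across a carbonyl oxide, computed in the gas phase. Partner A is `C[C:3](C)=[O+:8][O-:5]`, which bears C3, O5 and O8, and partner B is `COC(=O)CCC[SH:7]`, which bears H7 and S7.

What has to happen, going by the drawing? C3-S7 forms, O5-H7 forms and S7-H7 breaks, while C3-O8 drops to a single bond. So two new bonds appear, one is lost, and H7 has to travel from sulfur to oxygen. That leaves you with three questions. How far apart do the atoms stand at the transition state? How far has each bond come there? And which partner gives up charge?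

Start with the geometry. The transition state, with a single imaginary frequency of 687i cm-1, shows 2.93 Å for C3-S7 and 1.31 Å for O5-H7 and 1.57 Å for S7-H7 at the transition state. The path began with S7-H7 measuring 1.38 Å at the reactant end of the path and ends with C3-S7 measuring 1.88 Å at the product end of the path and O5-H7 measuring 0.98 Å.

To follow each bond further, note that bond orders are Wiberg bond orders in the IAO basis and charges are IAO charges, at B3LYP-D3(BJ)/def2-SVP. How far has each one come? C3-S7 has made 18% of its change in bond order at the transition state, O5-H7 has made 38% of its change in bond order, and S7-H7 has made 35% of its change in bond order. Now look at the transfer of H7 alone. Along the path O5-H7 and S7-H7 change together, and O5-H7 and S7-H7 are about equally far along at the transition state. And the bond to O8? The optimised structure has a C3-O8 bond order of 1.41 at the transition state. Where on the path does that put you? On average the three forming and breaking bonds stand at 30% of their change in bond order, and the saddle point is early. The path has a single stage.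

Which partner gives up charge? Partner A has given up 0.11 e of charge at the transition state, and partner B has taken up 0.11 e of charge at the transition state. Which bonds carry the motion through the saddle point? Of the stretching of the three forming and breaking bonds in the imaginary mode, O5-H7 makes up 56%; of the stretching of the three forming and breaking bonds in the imaginary mode, S7-H7 makes up 43%; of the stretching of the three forming and breaking bonds in the imaginary mode, C3-S7 makes up 1%.

From here on, energies are given in electronic energy at PBE0-D3(BJ)/def2-TZVP//B3LYP-D3(BJ)/def2-SVP in the gas phase and a barrier is counted from the separated molecules, unless something else is named. What does it cost to bend each partner into shape? The electronic distortion energy of partner B at B3LYP-D3(BJ)/def2-SVP in the gas phase, 14.0 kcal/mol, is larger than that of partner A, 7.4 kcal/mol. The bent partners then meet with an electronic interaction energy of -32.0 kcal/mol between the two distorted partners at the transition state at B3LYP-D3(BJ)/def2-SVP in the gas phase.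

How high is the barrier? The calculation gives a barrier of -5.7 kcal/mol at PBE0-D3(BJ)/def2-TZVP//B3LYP-D3(BJ)/def2-SVP in the gas phase, in electronic energy, above the separated molecules. For the partners already bound, there is a barrier of 5.9 kcal/mol at PBE0-D3(BJ)/def2-TZVP//B3LYP-D3(BJ)/def2-SVP in the gas phase, in electronic energy, above the complex of the two partners. The minus sign means that the saddle point lies below the separated molecules, which first bind to a complex 11.6 kcal/mol below them. And where does the step end? It closes with a reaction energy of -41.4 kcal/mol at PBE0-D3(BJ)/def2-TZVP//B3LYP-D3(BJ)/def2-SVP in the gas phase, in electronic energy, between the separate, relaxed molecules of the two sides.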